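`C[C@H:9]([C:1](C(F)(F)F)=[O:2])[Si:5](C)(C)C`

Of the bonds Si5-O2 and Si5-C9, which has to be made and which has to be broken in `C[C@H:9]([C:1](C(F)(F)F)=[O:2])[Si:5](C)(C)C>>C/[CH:9]=[C:1](\C(F)(F)F)[O:2][Si:5](C)(C)C`? As drawn, from left to right, this step is a 1,3-shift of a silyl group from carbon to oxygen. Si5-C9 breaks and Si5-O2 forms, and the silicon atom Si5 ends up bonded to the oxygen O2.

What is the reactant? `C[C@H:9]([C:1](=[O:2])C(F)(F)F)[Si:5](C)(C)C` is a ketone. Its carbonyl carbon C1 bears the double bond to O2, a trifluoromethyl group and a single bond to C9. C9 is a stereocentre, with a hydrogen, a methyl group, C1 and Si5 on it. Si5 is the silicon of a trimethylsilyl group, and its three methyl groups stay on it throughout. The chain Si5, C9, C1, O2 links the silicon to the oxygen over three bonds.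

What happens along that chain between the silicon bonds? C9-C1 rises to a double bond. C1-O2 drops to a single bond. Both of these atom pairs stay bonded, and the trifluoromethyl group stays on C1.

What is new in the product? `C/[CH:9]=[C:1](/[O:2][Si:5](C)(C)C)C(F)(F)F` is a silyl enol ether, with a double bond between C9 and C1 and a silicon-oxygen bond at O2. C9 now bears one hydrogen and the methyl group, and it is no longer a stereocentre. As drawn, the methyl group on C9 and the trifluoromethyl group on C1 stand on the same side of the double bond.

Counted from the reactant at its lowest located minimum: electronic energies, gas phase, geometries from B3LYP-D3(BJ)/def2-SVP throughout. From B3LYP-D3(BJ)/def2-SVP to ωB97M-V/def2-TZVP this step's barrier goes from 34.5 kcal/mol to 31.6 kcal/mol: by -2.9 kcal/mol. Eight of ten of the 118 steps of its class computed alike show a move between -4.1 kcal/mol and -2.7 kcal/mol, with a median of -3.5 kcal/mol: this step lies inside that span. For a next step of this class computed alike: add the class's median to the barrier at B3LYP-D3(BJ)/def2-SVP and allow for 0.8 kcal/mol: in eight of ten or more of these steps the sum lay that near the barrier at ωB97M-V/def2-TZVP. This step's own sum, 31.0 kcal/mol, misses its barrier at ωB97M-V/def2-TZVP by 0.6 kcal/mol: within the allowance; with nothing added the two barriers lie 2.9 kcal/mol apart; this step is one of the 118 steps counted.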